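How high is the barrier when a manganese hydride hands its hydrogen to an aldehyde? Let me start with the drawing: `c1ccc(-n2ncc([CH:8]=[O:2])n2)cc1.[MnH:1]<-1<-2(<-[C-]#[O+])(<-[C-]#[O+])<-[P:3](C)(CC[NH:4]2CC[P:6]1(C)C)C>>[Mn+:1]<-1<-2(<-[C-]#[O+])(<-[C-]#[O+])<-[P:3](CC[NH:4]2CC[P:6]1(C)C)(C)C.c1ccc(-n2ncc([CH2:8][O-:2])n2)cc1`. On the left sits the aldehyde, with its formyl group on a triazole ring that carries a phenyl group on a ring nitrogen, and beside it is the metal complex. The step is the shift of a hydride from a pincer complex of manganese to a carbonyl group, as far as the ion pair. Mn1 carries H1, and N4 of the pincer carries H4. OrbMol v2 (a neural network potential) supplied both geometries and energies. At the start Mn1 carries two carbon monoxide ligands and an amine pincer with two dimethylphosphino arms. The aldehyde carbon C8 carries O2 and the triazole ring. As drawn, C8-H1 forms while Mn1-H1 breaks. This is a single step of the cycle, from a complex taken as formed.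

The drawing leaves some things open. Do the partners meet before the hydrogen moves? The two drawn molecules form a single complex at the start. Where does H4 end up? H4 stays on N4, and at the end it holds O2 in an ion pair, and its own move was not followed. Does H1 leave Mn1 entirely? At the end H1 still bridges to Mn1, a contact that is not drawn.

Now for the shape at the three points. No bond lengths are given for the start and the end, as too few were checked. I take the moving hydrogen first. C8-H1 measures 1.66 Å at the top of the barrier, and Mn1-H1 measures 1.67 Å at the top of the barrier. At the top of the barrier the angle Mn1-H1-C8 comes to 145°. Next come the oxygen end of the aldehyde and H4. O2···H4 reads 1.92 Å at the top of the barrier, and N4-H4 is 1.03 Å at the top of the barrier. O2-C8 measures 1.24 Å at the top of the barrier. Then the pincer atoms on Mn1. Mn1-N4 is 2.14 Å at the top of the barrier, and Mn1-P3 is 2.24 Å at the top of the barrier. Mn1-P6 is 2.23 Å at the top of the barrier.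

On to the energies. OrbMol v2 imitates ωB97M-V/def2-TZVPD, and a small network trained at this level on similar steps corrected the electronic energies. All three points were calculated with paired spins, as a singlet. The measure is gas-phase electronic energy, from the first minimum. The step passes through a saddle point 3.1 kcal/mol above the start. Only one starting conformer and arrangement of the partners was followed. Counted from the start, the final form is 3.8 kcal/mol lower, and it faces a return barrier of 6.9 kcal/mol. One last note for my file: zero-point energy is not part of the electronic energies, while a hydrogen moves in this step.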